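What can be said about the barrier of a rearrangement before anything is computed for the molecule itself? The starting point is the drawing. The reactant `[H]/N=[C:8]1\[C:1](N)=[C:7](C)C[CH:2]1N` is a ring of five carbon atoms. C8 carries an exocyclic imine nitrogen and is bonded within the ring to C1 and to C2. C1 bears an amino group and is drawn with a double bond to C7, which carries a methyl group. C2 bears a second amino group, and a methylene carbon links C2 to C7. The product `C[C:7]1([C:1](N)=[C:8]=N)C[CH:2]1N` is a ring of three carbon atoms made of C7, the methylene carbon and C2. To get there, C2-C8 breaks and C2-C7 forms. C2 thus leaves one end of the chain C8, C1, C7 and arrives at the other end, and C8 and C1 are left outside the ring as a side chain on C7. At the transition state the reacting atoms C2, C8, C1 and C7 form a ring of four atoms.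

Which other rearrangements can serve as a guide? The class is defined by the bonds that form, break and change their bond order (C2-C7 forms, C2-C8 breaks, and C8-C1 and C1-C7 change their bond order), by one reactant molecule and by the RGD1 data set, computed anew at B3LYP-D3(BJ)/def2-SVP; nothing else is shared by rule. The numbers of the class are counted over 55 of the reactions of this class from the RGD1 data set that we have computed anew, each with a path of our own that joins its two ends.

How close does such a guide come for reactions whose barriers are in hand? For what follows, energies are given in electronic energy at ωB97M-V/def2-TZVP//B3LYP-D3(BJ)/def2-SVP in the gas phase, unless something else is named, and a barrier is counted from the minimum at the reactant end of the path. Testing the card on its own members yields a mean absolute error of 13.1 kcal/mol for the card's own estimate of the barrier in electronic energy (the median of the other members), each member left out in turn. By the same test, for 7% of the members the left-out estimate lies within two kcal/mol of the calculated barrier.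

With that reliability stated, the anchor can be named. The distribution of barriers has a median barrier of the class of 66.0 kcal/mol in electronic energy above the minimum at the reactant end of the path. Its spread is marked by a 10th-percentile barrier of the class of 47.8 kcal/mol and by a 90th-percentile barrier of the class of 89.3 kcal/mol. The energy balance is described by a median reaction energy of the class of 6.2 kcal/mol in electronic energy.

What does the card say for the present molecule, and how does that stand against the calculation? Here the class card's estimate of 65.7 kcal/mol for the barrier in electronic energy above the minimum at the reactant end of the path at ωB97M-V/def2-TZVP//B3LYP-D3(BJ)/def2-SVP in the gas phase, made without this reaction, came out 27.3 kcal/mol too low. The path located for this reaction has a barrier of 93.0 kcal/mol in electronic energy above the minimum at the reactant end of the path at ωB97M-V/def2-TZVP//B3LYP-D3(BJ)/def2-SVP in the gas phase. Its two end points are separated by a reaction energy of 46.5 kcal/mol in electronic energy between the minima at the two ends of the path at ωB97M-V/def2-TZVP//B3LYP-D3(BJ)/def2-SVP in the gas phase. As for the place of the summit along the path, the saddle point is late.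

The geometry can be treated in the same way as the energy. Where does C2 stand between its old partner and its new one at the summit? Among the transition states collected on the card there is a median C2-C7 length of 1.96 Å at the transition states of the class. For the bond to the new partner, the class card's estimate of 1.95 Å for C2-C7 at the transition state, made without this reaction, came out 0.25 Å too short. For the bond to the old partner, the class card's estimate of 1.94 Å for C2-C8 at the transition state, made without this reaction, came out 0.49 Å too short. In the optimised saddle point, C2-C8 at the transition state, 2.43 Å, is longer than C2-C7, 2.20 Å. How far has either bond changed? On this point bond orders are Wiberg bond orders in the IAO basis, at B3LYP-D3(BJ)/def2-SVP. By that measure, at the transition state, C2-C8 is further along than C2-C7.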